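I begin with the ring of atoms in which the bonds change, and I read it off the reaction: `c1csc([C:4]#[N+:3][O-:9])c1.CS/[CH:5]=[CH:1]/C>>CS[C@H:5]1[C:4](c2cccs2)=[N:3][O:9][C@@H:1]1C`. At the saddle point the reacting atoms C4, N3, O9, C1 and C5 form a ring of five atoms. The step drawn here, read from left to right, is a 1,3-dipolar cycloaddition of a nitrile oxide to an alkene.

Now the atoms, one by one. C4 carries the thienyl group and a triple bond to N3. N3 bears the positive formal charge, O9 the negative one. C5 carries the methylthio group, C1 carries a methyl group, and C5-C1 is a double bond. Two bonds form: C4-C5 and O9-C1. C5-C1 drops to a single bond. C4-N3 is drawn triple on the left and double on the right.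

That settles the drawing. Two questions stay open. How high is the barrier? How far does that number differ from level to level?

The saddle point and the minima on both sides were optimised at B3LYP-D3(BJ)/def2-SVP. Every other level here is a single point on those geometries. The level is B3LYP-D3(BJ)/def2-SVP in the gas phase, the energies are given in electronic energy and a barrier is counted from the separated molecules, unless something else is named.

I start with the level of the geometry, where the calculation finds a barrier of 9.4 kcal/mol at B3LYP-D3(BJ)/def2-SVP in the gas phase, in electronic energy, above the separated molecules. Next I swap the basis set alone, and on those geometries I get a barrier of 7.7 kcal/mol at B3LYP-D3(BJ)/6-31G(d)//B3LYP-D3(BJ)/def2-SVP in the gas phase, in electronic energy, above the separated molecules. Then I change functional and basis set in one move, and on the same geometries I get a barrier of 12.9 kcal/mol at PBE0-D3(BJ)/def2-TZVP//B3LYP-D3(BJ)/def2-SVP in the gas phase, in electronic energy, above the separated molecules.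

Now the two ends of the step, in the same order. The level of the geometry has a reaction energy of -45.3 kcal/mol at B3LYP-D3(BJ)/def2-SVP in the gas phase, in electronic energy, between the separate, relaxed molecules of the two sides. With the basis set swapped, I get a reaction energy of -49.4 kcal/mol at B3LYP-D3(BJ)/6-31G(d)//B3LYP-D3(BJ)/def2-SVP in the gas phase, in electronic energy, between the separate, relaxed molecules of the two sides. The remaining level, on the same geometries, brings a reaction energy of -47.8 kcal/mol at PBE0-D3(BJ)/def2-TZVP//B3LYP-D3(BJ)/def2-SVP in the gas phase, in electronic energy, between the separate, relaxed molecules of the two sides.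

Back to the barrier, and to the size of each shift. I take the swapped basis set before the remaining level. With B3LYP-D3(BJ)/def2-SVP as the reference, B3LYP-D3(BJ)/6-31G(d)//B3LYP-D3(BJ)/def2-SVP gives a barrier, counted from the separated molecules, that is 1.7 kcal/mol lower, in electronic energy in the gas phase. For the remaining level, with B3LYP-D3(BJ)/def2-SVP as the reference, PBE0-D3(BJ)/def2-TZVP//B3LYP-D3(BJ)/def2-SVP gives a barrier, counted from the separated molecules, that is 3.5 kcal/mol higher, in electronic energy in the gas phase.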